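`C[C:9](=[O:8])[N:2](c1cc(F)cc(F)c1)[SiH3:6]`

N2 carries three groups: a silyl group on Si6 with three hydrogens, a phenyl ring with two fluorine atoms, and the carbonyl carbon C9. C9 in turn bears a methyl group and the double-bonded oxygen O8. The step as drawn is `C[C:9](=[O:8])[N:2](c1cc(F)cc(F)c1)[SiH3:6]>>C/[C:9]([O:8][SiH3:6])=[N:2]\c1cc(F)cc(F)c1`. Across the arrow, Si6-O8 is a new bond, Si6-N2 is lost, N2-C9 rises to a double bond and C9-O8 drops to a single bond. As drawn, from left to right, this step is a 1,3-shift of a silyl group from nitrogen to oxygen.

What should the climb cost, going by the structures alone? The forecaster pictured Si6 bridging N2 and O8 at the saddle point. It reasoned that silicon would tolerate such bridging well. The forecaster argued that O8 would already stand close to the silyl group. It thought the geometry of the bridge would be penalized only in part. The forecaster concluded that the shift would need heat yet would keep a real barrier.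

Where should the product lie? The forecaster reasoned that the silicon-oxygen bond would be stronger than the silicon-nitrogen bond. It reasoned that the lost amide stabilisation would work against this. It expected these effects to cancel in large part. The product would then lie somewhat below the reactant.

How high is the saddle point? Unless something else is named, barriers are counted from the minimum at the reactant end of the path and given in electronic energy, in the gas phase, at ωB97M-V/def2-TZVP//B3LYP-D3(BJ)/def2-SVP. The calculation finds a 10.4 kcal/mol barrier at ωB97M-V/def2-TZVP//B3LYP-D3(BJ)/def2-SVP in the gas phase, in electronic energy, above the minimum at the reactant end of the path. The blind forecast of 24.0 kcal/mol for the barrier in electronic energy above the minimum at the reactant end of the path at ωB97M-V/def2-TZVP//B3LYP-D3(BJ)/def2-SVP in the gas phase came out 13.6 kcal/mol too high.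

What happens to that figure as the kind of energy changes? Zero-point energy brings a 10.3 kcal/mol barrier at ωB97M-V/def2-TZVP//B3LYP-D3(BJ)/def2-SVP in the gas phase, in electronic energy with zero-point energy, above the minimum at the reactant end of the path. Enthalpy brings a 9.8 kcal/mol barrier at ωB97M-V/def2-TZVP//B3LYP-D3(BJ)/def2-SVP in the gas phase, in enthalpy, above the minimum at the reactant end of the path. The free energy of activation is the free-energy difference between the saddle point and the reactant minimum, the quantity that enters the rate of the step. Free energy brings an 11.7 kcal/mol barrier at ωB97M-V/def2-TZVP//B3LYP-D3(BJ)/def2-SVP in the gas phase, in free energy (harmonic, 1 atm), above the minimum at the reactant end of the path. The treatment of the low modes brings an 11.1 kcal/mol barrier at ωB97M-V/def2-TZVP//B3LYP-D3(BJ)/def2-SVP in the gas phase, in free energy (low modes after Grimme, 1 atm), above the minimum at the reactant end of the path. The standard state comes next, with an 11.1 kcal/mol barrier at ωB97M-V/def2-TZVP//B3LYP-D3(BJ)/def2-SVP in the gas phase, in free energy (low modes after Grimme, 1 M), above the minimum at the reactant end of the path.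

What do other levels make of the same geometries? One set of structures, the saddle point and the minima on both sides as optimised at B3LYP-D3(BJ)/def2-SVP, gives a barrier in electronic energy above the minimum at the reactant end of the path in the gas phase of 11.8 kcal/mol at B3LYP-D3(BJ)/def2-SVP, 9.7 kcal/mol at B3LYP/6-31G(d), 11.3 kcal/mol at B3LYP-D3(BJ)/def2-TZVP, 10.9 kcal/mol at M06-2X/def2-TZVP and 10.4 kcal/mol at ωB97M-V/def2-TZVP.

Does a surrounding medium alter the picture? Going from the gas phase to the SMD (solvation model based on density) continuum model of toluene at B3LYP-D3(BJ)/def2-SVP, in electronic energy, moves the barrier, counted from the minimum at the reactant end of the path, by 0.2 kcal/mol: the two values count as about the same. Next, going from the gas phase to the SMD (solvation model based on density) continuum model of acetonitrile at B3LYP-D3(BJ)/def2-SVP, in electronic energy, moves the barrier, counted from the minimum at the reactant end of the path, by 0.5 kcal/mol: the two values count as about the same.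

Where does the step lead? The step has a 0.1 kcal/mol reaction energy at ωB97M-V/def2-TZVP//B3LYP-D3(BJ)/def2-SVP in the gas phase, in electronic energy, between the minima at the two ends of the path. The blind forecast of -3.0 kcal/mol for the reaction energy in electronic energy between the minima at the two ends of the path at ωB97M-V/def2-TZVP//B3LYP-D3(BJ)/def2-SVP in the gas phase came out 3.1 kcal/mol too low.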